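The bonds to be made and broken can be read from the step `[Cl-:3].C#C[CH2:8][N+:1](C)(C)C>>C#C[CH2:8][Cl:3].C[N:1](C)C`: Cl3-C8 forms and C8-N1 breaks. The step drawn here, read from left to right, is a bimolecular nucleophilic substitution at an onium salt by an anion. C8 is a methylene carbon with the alkyne on one side and N1 on the other. N1 bears three methyl groups beside C8 and carries the formal positive charge, while Cl3 is a free anion with the formal negative charge. Two ions enter, and two neutral molecules leave: `C#CCCl` and `CN(C)C`. Between these ends lies a saddle point. How high does it stand above the separated molecules? Is that height one number, or does it change with the kind of energy and with the level of theory? And where does the step end?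

To fix the terms, here the level is ωB97M-V/def2-TZVP//B3LYP-D3(BJ)/ma-def2-SVP (with p functions on hydrogen) in a conductor-like polarizable continuum model of acetonitrile, energies are told in electronic energy and a barrier is measured from the separated molecules, save where something else is named; the geometries were optimised in that medium too. The step faces, in the calculation, a barrier of 31.7 kcal/mol in electronic energy above the separated molecules at ωB97M-V/def2-TZVP//B3LYP-D3(BJ)/ma-def2-SVP (with p functions on hydrogen) in a conductor-like polarizable continuum model of acetonitrile. Zero-point energy is the first term to enter, and the computed figure with it is a barrier of 28.6 kcal/mol in electronic energy with zero-point energy above the separated molecules at ωB97M-V/def2-TZVP//B3LYP-D3(BJ)/ma-def2-SVP (with p functions on hydrogen) in a conductor-like polarizable continuum model of acetonitrile. The quantity that comes next is the heat taken up at constant pressure on the way to the saddle point. For that kind of energy the calculation places the step at a barrier of 28.7 kcal/mol in enthalpy above the separated molecules at ωB97M-V/def2-TZVP//B3LYP-D3(BJ)/ma-def2-SVP (with p functions on hydrogen) in a conductor-like polarizable continuum model of acetonitrile. Free energy is the next kind, and the computed value there is a barrier of 34.9 kcal/mol in free energy (harmonic, 1 atm) above the separated molecules at ωB97M-V/def2-TZVP//B3LYP-D3(BJ)/ma-def2-SVP (with p functions on hydrogen) in a conductor-like polarizable continuum model of acetonitrile. The low vibrational modes can be handled in another way, and with that treatment the saddle point carries a barrier of 35.3 kcal/mol in free energy (low modes after Grimme, 1 atm) above the separated molecules at ωB97M-V/def2-TZVP//B3LYP-D3(BJ)/ma-def2-SVP (with p functions on hydrogen) in a conductor-like polarizable continuum model of acetonitrile. The standard state remains as a choice. With harmonic modes, the other state gives a barrier of 33.0 kcal/mol in free energy (harmonic, 1 M) above the separated molecules at ωB97M-V/def2-TZVP//B3LYP-D3(BJ)/ma-def2-SVP (with p functions on hydrogen) in a conductor-like polarizable continuum model of acetonitrile. With the Grimme treatment, the same state gives a barrier of 33.4 kcal/mol in free energy (low modes after Grimme, 1 M) above the separated molecules at ωB97M-V/def2-TZVP//B3LYP-D3(BJ)/ma-def2-SVP (with p functions on hydrogen) in a conductor-like polarizable continuum model of acetonitrile.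

What is found when the structures stay and the level of theory is exchanged? Keeping the structures of the saddle point and of the minima on both sides as B3LYP-D3(BJ)/ma-def2-SVP (with p functions on hydrogen) gave them, the barrier in electronic energy above the separated molecules in a conductor-like polarizable continuum model of acetonitrile is 30.6 kcal/mol at B3LYP-D3(BJ)/ma-def2-SVP (with p functions on hydrogen), 25.4 kcal/mol at B3LYP-D3(BJ)/def2-TZVP, 28.4 kcal/mol at PBE0-D3(BJ)/def2-TZVP and 31.7 kcal/mol at ωB97M-V/def2-TZVP.

Where does the step lead? The path ends with a 24.6 kcal/mol reaction energy in electronic energy between the minima at the two ends of the path at ωB97M-V/def2-TZVP//B3LYP-D3(BJ)/ma-def2-SVP (with p functions on hydrogen) in a conductor-like polarizable continuum model of acetonitrile. The step also carries a 29.0 kcal/mol reaction energy in electronic energy between the minima at the two ends of the path at B3LYP-D3(BJ)/ma-def2-SVP (with p functions on hydrogen) in a conductor-like polarizable continuum model of acetonitrile.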